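Study notes on one step. All that lay in front of the forecaster was the two structures, the list of bonds that change, the level, the medium and the question asked. Every number of the calculation stayed hidden from it. Here is what a reader gets on the page: `C/[N:5]=[N+:7](\C)[N-:9]c1ccc(Br)cc1.FC(F)(F)[C:4]#[CH:2]>>C[N:5]1[N:7](C)[N:9](c2ccc(Br)cc2)[CH:2]=[C:4]1C(F)(F)F`.

The step drawn here, read from left to right, is a 1,3-dipolar cycloaddition of an azimine to an alkyne.

Partner A is `C/[N:5]=[N+:7](\C)[N-:9]c1ccc(Br)cc1`, which bears N5, N7 and N9, and partner B is `[CH:2]#[C:4]C(F)(F)F`, which bears C2 and C4.

Reading the drawing of partner A, N5 and N7 each carry a methyl group and N9 carries the bromophenyl ring. N5 and N7 are joined by a double bond, N7 has a formal plus and N9 a formal minus. In partner B, C4 carries the trifluoromethyl group and C2 carries a hydrogen, with a triple bond between the two carbons. N5-C4 and N9-C2 are the new bonds, so a ring of five atoms closes: N5, N7, N9, C2 and C4. As drawn, N5-N7 drops to a single bond and C4-C2 drops to a double bond.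

The forecaster reasoned that the trifluoromethyl group would polarize the alkyne and make C2 its electrophilic end. It reasoned that N9 would be the more nucleophilic end of the nitrogen chain and that N5 would be the less nucleophilic one. The forecaster expected N9-C2 to be clearly shorter than N5-C4 at the transition state. The forecaster assumed that an azimine would have a small orbital gap to this alkyne. It reasoned that the pairing of two polarized partners would lower the barrier further. The forecaster guessed a figure for that barrier above the complex of the two partners. The forecaster concluded that two strong new bonds and a strongly exothermic step should put the transition state early.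

Now the geometry: how far apart are the reacting atoms? The optimised transition state has N5-C4 at 2.10 Å at the transition state, and the forecast of 2.35 Å for N5-C4 came out 0.25 Å too long. Across the ring, the same structure has N9-C2 at 2.15 Å. The forecast of 2.08 Å for N9-C2 came out 0.07 Å too short, which counts as a hit. The finished ring has N5-C4 at 1.40 Å at the product end of the path and N9-C2 at 1.42 Å.

How far have the bonds come? The bond orders are of Wiberg's kind, in the IAO basis and the charges are IAO charges, at B3LYP-D3(BJ)/def2-SVP. For the new bonds, the calculation has a bond order of 0.36 for N5-C4 at the transition state and a bond order of 0.34 for N9-C2. For the bonds already present, there is a bond order of 1.30 for N5-N7, a bond order of 1.27 for N7-N9 and a bond order of 2.44 for C4-C2. N5-C4 has made 33% of its change in bond order, and N9-C2 has made 32% of its change in bond order. On average the two forming bonds stand at 32% of their change in bond order. Position along the path: the blind forecast that the transition state would be early holds: the transition state is early. N5-C4 and N9-C2 are about equally far along at the transition state, and along the path N5-C4 and N9-C2 change together. The path has a single stage.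

What do the frontier orbitals look like? Partner A has the HOMO of partner A at -5.5 eV at B3LYP-D3(BJ)/def2-SVP and the LUMO of partner A at -1.6 eV at B3LYP-D3(BJ)/def2-SVP. Partner B has the HOMO of partner B at -8.9 eV at B3LYP-D3(BJ)/def2-SVP and the LUMO of partner B at -0.3 eV at B3LYP-D3(BJ)/def2-SVP. Across the pair, the gap from the HOMO of partner A to the LUMO of partner B at B3LYP-D3(BJ)/def2-SVP, 5.2 eV, is smaller than the gap from the HOMO of partner B to the LUMO of partner A at B3LYP-D3(BJ)/def2-SVP, 7.3 eV.

Which way does charge go at the transition state? Partner A has given up 0.12 e of charge at the transition state, and partner B has taken up 0.12 e of charge at the transition state. On the nitrogen side, the calculation pairs N9 with a charge of -0.31 e at the reactant end of the path with N9 with a charge of -0.23 e at the transition state. On the alkyne side, it pairs C2 with a charge of -0.11 e at the reactant end of the path with C2 with a charge of -0.16 e at the transition state.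

Now the energies. Unless something else is named, an energy here is an electronic energy at ωB97M-V/def2-TZVP on geometries from B3LYP-D3(BJ)/def2-SVP in the gas phase, and a barrier is counted from the complex of the two partners. Getting both partners into shape has its price: the electronic distortion energy of partner B at B3LYP-D3(BJ)/def2-SVP in the gas phase, 12.6 kcal/mol, is smaller than that of partner A, 14.4 kcal/mol. Opposite that price stands an electronic interaction energy of -19.7 kcal/mol between the two distorted partners at the transition state at B3LYP-D3(BJ)/def2-SVP in the gas phase. The step as a whole comes with a reaction energy in electronic energy between the minima at the two ends of the path at ωB97M-V/def2-TZVP//B3LYP-D3(BJ)/def2-SVP in the gas phase that comes to -49.2 kcal/mol.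

How high is the climb? With the saddle point and the minima on both sides kept as optimised at B3LYP-D3(BJ)/def2-SVP, the barrier in electronic energy above the complex of the two partners in the gas phase comes to 16.1 kcal/mol at B3LYP-D3(BJ)/def2-SVP, 18.0 kcal/mol at B3LYP-D3(BJ)/def2-TZVP, 15.6 kcal/mol at M06-2X/6-31G(d), 17.4 kcal/mol at ωB97X-D/def2-SVP and 17.2 kcal/mol at ωB97M-V/def2-TZVP. The blind forecast of 17.0 kcal/mol for the barrier in electronic energy above the complex of the two partners at ωB97M-V/def2-TZVP//B3LYP-D3(BJ)/def2-SVP in the gas phase came out 0.2 kcal/mol too low, which counts as a hit.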